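The forecaster thought first of a ring closure across the six-membered ring of `O[C:5]1=[CH:8]CN[CH:4]=[N:9]1`. As drawn, C8, C5, N9 and C4 make a chain of four atoms inside that ring. C8 and C4 are tied to each other on the other side by a bridge of one saturated carbon and one nitrogen that carries a hydrogen. In the product `O[C:5]1=[N:9][CH:4]2NC[CH:8]12` the C4-C8 bond forms. The hydroxyl group stays on C5 throughout. The one ring has become two four-membered rings that share the new bond.

The forecaster reasoned that this is a four-electron closure of the kind that turns a diene into a cyclobutene. It reasoned that the bridge forces the two new rings to be joined cis. The chain ends would then be unable to turn in the sense that a thermal closure of this electron count asks for. The forecaster concluded that only the disfavoured motion would be open, and that the barrier should carry an orbital penalty for it. It expected a further cost from bending the chain into a four-membered ring.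

The forecaster also judged the product to be costly. It argued that the starting ring should be stabilised by conjugation of the enol and amidine parts. The product would give that up and would pay for two small fused rings. The forecaster inferred that a step so unfavourable in energy should have a late transition state, and that the C4-C8 contact should already be short there. It thought that the hydroxyl group and N9 would do nothing to ease the climb, since their donation should help the starting ring more than the product.

Now to what the calculation gives, beginning with geometry. At the saddle point the reacting atoms form a ring of four atoms, and the structure has a single imaginary frequency of 485i cm-1. The optimised saddle point shows a C4-C8 distance of 2.06 Å at the transition state. On that length, the forecast of 2.05 Å for C4-C8 is 0.01 Å shorter than the calculated value and counts as a hit. For reference, the finished bond has a C4-C8 distance of 1.56 Å at the product end of the path.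

How far have the bonds come at that point? A word on terms: by bond order is meant the Wiberg bond order in the IAO basis, by charge the IAO charge, at B3LYP-D3(BJ)/def2-SVP. The new bond shows a C4-C8 bond order of 0.50 at the transition state, and C4-C8 has made 49% of its change in bond order. Around the small ring the computed values are a C5-C8 bond order of 1.16, a C5-N9 bond order of 1.52 and a C4-N9 bond order of 1.13. Along the path the bonds change in one stage. As to where the saddle point lies on the path, the blind forecast that the transition state would be late does not hold: the transition state is central.

The energies come next, and one convention covers them: unless something else is named, an energy here is an electronic energy at M06-2X/def2-TZVP on geometries from B3LYP-D3(BJ)/def2-SVP in the gas phase, and a barrier is counted from the minimum at the reactant end of the path. Between the two ends the calculation finds a 39.7 kcal/mol reaction energy in electronic energy between the minima at the two ends of the path at M06-2X/def2-TZVP//B3LYP-D3(BJ)/def2-SVP in the gas phase. The climb itself is a barrier in electronic energy above the minimum at the reactant end of the path at M06-2X/def2-TZVP//B3LYP-D3(BJ)/def2-SVP in the gas phase that comes to 63.0 kcal/mol. The blind forecast of 66.0 kcal/mol for the barrier in electronic energy above the minimum at the reactant end of the path at M06-2X/def2-TZVP//B3LYP-D3(BJ)/def2-SVP in the gas phase lies 3.0 kcal/mol over the calculated value.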